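The bond to be made and the bond to be broken can be read from the reaction as drawn, `FC(F)c1c[c:3]([O:10][CH2:8][CH:11]=[CH2:2])[cH:6][cH:7][cH:4]1>>FC(F)C1=C[C:3](=[O:10])[C@@H:6]([CH2:2][CH:11]=[CH2:8])[CH:7]=[CH:4]1`: C6-C2 forms and O10-C8 breaks. As drawn, from left to right, this step is a Claisen-type [3,3]-sigmatropic rearrangement of an allyl vinyl or allyl aryl ether, sulfide or amine. The reactant is an allyl ether of a phenol: O10 links the ring carbon C3 to the methylene carbon C8 of an allyl group, whose other end is the terminal methylene carbon C2, joined to C11 by a double bond. The benzene ring carries a difluoromethyl group on an unlabelled carbon, meta to C3 and para to C6, and C6 bears a hydrogen. The product is a cyclohexadienone in which C6 carries that hydrogen and the allyl group, attached through C2, and is a stereocentre as drawn. C3-O10 rises to a double bond, the carbonyl group of the product, while C6-C3 and C6-C7 each drop to a single bond. In the ring, C7-C4 rises to a double bond. In the allyl unit, C11-C2 drops to a single bond and C8-C11 rises to a double bond, with C8 as the new terminal methylene carbon. At the saddle point, the six atoms C2, C11, C8, O10, C3 and C6 form a ring of boat shape. The structures are the gas-phase ones throughout, and a solvent model is laid on them in single-point calculations; barriers are told in electronic energy, at B3LYP-D3(BJ)/def2-SVP; every barrier is taken from the reactant at its lowest located minimum. This step's barrier stands at 38.3 kcal/mol in the gas phase and at 37.0 kcal/mol in a conductor-like polarizable continuum model of toluene; the shift with the change of medium is -1.3 kcal/mol. Looking at all 2,229 counted steps of this class, the median of the shifts is -0.6 kcal/mol, and -1.1 kcal/mol to -0.1 kcal/mol is the span of eight in ten; this step, itself counted, lies below that span. As for a further step of this class, its barrier in the gas phase less 0.6 kcal/mol stands for the one in the conductor-like model of toluene, in most cases within 0.5 kcal/mol, the farthest that the span runs from its median; the margin is on the shift alone, not on how true the continuum model is; the margin of this class is larger than half of its median shift (0.5 kcal/mol against 0.6 kcal/mol): in eight of ten counted steps the barrier shifts the same way, by -1.1 kcal/mol at one end and -0.1 kcal/mol at the other. Carried out on this step, the rule gives 38.3 kcal/mol less 0.6 kcal/mol, that is 37.7 kcal/mol; computed in the conductor-like model of toluene, the barrier is 37.0 kcal/mol; the two lie 0.7 kcal/mol apart, outside the margin; without the 0.6 kcal/mol of the rule the gap is 1.3 kcal/mol.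

How often such an estimate holds was counted on some computed cases of the class; for further cases it may hold less often.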